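Let us start with the one thing that differs. In the first reaction the four-atom partner is `C=CC=O`, with labels `[CH2:2]=[CH:4][CH:7]=[O:5]`; in the second it is `C=CC(=O)C(F)(F)F`, with labels `FC(F)(F)[C:7]([CH:4]=[CH2:2])=[O:5]`. Look at C4 in both. In the formyl member the group on C4 is a formyl group, and its carbon is C7, which carries a hydrogen. In the trifluoroacetyl member that hydrogen on C7 is replaced by a trifluoromethyl group. The other partner, `C1=COCCC1`, a six-membered ring with one oxygen, is the same in both.

Where does the change sit relative to the reacting atoms? C7 itself makes no new bond to the other molecule. Its neighbour O5 does, and C7 lies between O5 and C4 in the chain that runs on to C2. Read the whole reaction once: `[CH2:2]=[CH:4][CH:7]=[O:5].C1CO[CH:1]=[CH:3]C1>>C1CO[C@H:1]2[CH2:2][CH:4]=[CH:7][O:5][C@H:3]2C1`. Two bonds form, C2-C1 and O5-C3. C4-C7 rises to a double bond. C2-C4, C7-O5 and C1-C3 each drop to a single bond. In both members the reacting atoms form a ring of six atoms at the transition state, and both are exo.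

You now have the questions. What does the new group do to the barrier? What does it do to the bond at O5, next to the changed carbon? And what to the bond at C2, at the other end of the chain?

An energy needs its convention before anything else: barriers are counted from the separated molecules; unless something else is named they are given in electronic energy, in the gas phase, at ωB97M-V/def2-TZVP//B3LYP-D3(BJ)/def2-SVP. With that settled, the calculation finds that going from the formyl member to the trifluoroacetyl member lowers the barrier in electronic energy above the separated molecules at ωB97M-V/def2-TZVP//B3LYP-D3(BJ)/def2-SVP in the gas phase by 5.8 kcal/mol, from 29.4 kcal/mol to 23.6 kcal/mol.

Now to the two saddle points. A word on measure is needed here: by bond order is meant the Wiberg bond order in the IAO basis, at B3LYP-D3(BJ)/def2-SVP. Begin with O5-C3, the new bond next to C7. The optimised structure of the formyl member has an O5-C3 distance of 2.17 Å at the transition state of the formyl member. For the other member the same search ends with an O5-C3 distance of 2.14 Å at the transition state of the trifluoroacetyl member. Then the carbon end, C2-C1: C2-C1 at the transition state of the formyl member, 1.97 Å, is shorter than that bond at the transition state of the trifluoroacetyl member, 2.02 Å.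

Which of the two new bonds has come further in each member? In the first case, at the transition state of the formyl member, C2-C1 is further along than O5-C3. In the second case, at the transition state of the trifluoroacetyl member, C2-C1 is further along than O5-C3. How evenly do the bonds change? Here the two members are about the same in the mean share of their change in bond order that the two forming bonds have made and the synchronicity, all at the transition state. And where along the path does the saddle point lie? By the computed bond orders, the transition state is central in both members.

Where does the step end? As for the products, the reaction energy in electronic energy between the separate, relaxed molecules of the two sides at ωB97M-V/def2-TZVP//B3LYP-D3(BJ)/def2-SVP in the gas phase for the formyl member, -30.4 kcal/mol, is higher than that for the trifluoroacetyl member, -34.7 kcal/mol.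

One more look, now at the level of the geometries themselves: the barrier in electronic energy above the separated molecules at B3LYP-D3(BJ)/def2-SVP in the gas phase for the formyl member, 22.3 kcal/mol, is higher than that for the trifluoroacetyl member, 16.4 kcal/mol.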